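For the reaction `c1ccc(-c2nnc(C[N:6]3CCc4ccccc4C3)o2)cc1.[CH3:4][Cl:7]>>c1ccc(-c2nnc(C[N@@+:6]3([CH3:4])CCc4ccccc4C3)o2)cc1.[Cl-:7]`, what do the two changing bonds look like at the transition state, and what is the barrier?

In kind, the step is a substitution of halide by a tertiary amine.

The answer opens with the structures. The substrate carries a six-membered nitrogen ring fused to a benzene ring, and a five-membered ring of two nitrogens, one oxygen and two carbons, which bears a phenyl group. A methylene group joins the nitrogen of the first ring to a carbon of the second. That nitrogen is N6: it is neutral, has three bonds to carbon and bears no hydrogen. In the chloromethane, C4 carries three hydrogens and Cl7. On the product side, N6 has four bonds to carbon and a positive formal charge, and Cl7 stands alone as chloride. N6-C4 forms and C4-Cl7 breaks.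

How long are these two bonds at the saddle point, and how are the three reacting atoms arranged there? For reference, the computation gives a C4-Cl7 distance of 1.79 Å at the path's reactant end and N6-C4 measuring 1.50 Å at the product end. The optimised transition state has an N6-C4 separation of 1.93 Å and C4-Cl7 at 2.33 Å in the transition state, with N6-C4-Cl7 at 177° at the saddle point.

In what follows, GFN2-xTB yielded charges and Wiberg bond orders. How strongly is C4 bound to each of its two neighbours in this structure? The computed values are an N6-C4 bond order of 0.42 at the saddle and a C4-Cl7 bond order of 0.50.

Which partner gives electrons? In the calculation, the substrate has given up charge at the transition state, and the chloromethane has taken up charge at the saddle point.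

How high, then, is this transition state? The origin of both energies and geometries is OrbMol v2, which is a neural network potential. As for energies, the scale is gas-phase electronic energy, from the separated molecules, if nothing else is said. The step comes out with a barrier that comes to 25.5 kcal/mol. The path started from a single initial conformer. The potential was fitted to ωB97M-V with def2-TZVPD.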